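Look with me at the two reactions as drawn. Here is the cyclopropyl member: `O=C1CC[N+:9](=[CH2:3])[N-:1]1.C[C:2](C1CC1)=[CH2:5]>>C[C@@:2]1(C2CC2)[CH2:3][N:9]2CCC(=O)[N:1]2[CH2:5]1`. And here is the ethyl member: `O=C1CC[N+:9](=[CH2:3])[N-:1]1.CC[C:2](C)=[CH2:5]>>CC[C@@:2]1(C)[CH2:3][N:9]2CCC(=O)[N:1]2[CH2:5]1`. What sits where? The dipole is the same in both: its methylene end, C3, hangs on the cationic nitrogen N9, and the anionic nitrogen N1 stands between N9 and the ring carbonyl. On the alkene, C5 is a plain methylene end, and C2 carries a methyl group and the one group that varies. That group is a three-membered ring in the cyclopropyl member and a two-carbon chain in the ethyl member. Which bonds must change? C3-C2 forms and N1-C5 forms, and in the same step C3-N9 and C2-C5 each drop to a single bond. Where does the change sit, then? Directly on C2, an atom that gains a bond.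

You now have three open questions. What does the swap do to the barrier? What does it do to C3-C2, the new bond at the substituted carbon? And what happens at the other end, at N1-C5?

Take the barrier. Unless something else is named, an energy here is an electronic energy at ωB97M-V/def2-TZVP on geometries from B3LYP-D3(BJ)/def2-SVP in the gas phase and a barrier is counted from the separated molecules. For this pair, from the ethyl member to the cyclopropyl member the barrier in electronic energy above the separated molecules at ωB97M-V/def2-TZVP//B3LYP-D3(BJ)/def2-SVP in the gas phase goes down by 1.7 kcal/mol, from 14.5 kcal/mol to 12.8 kcal/mol.

Now you turn to the transition states. The bond orders are of Wiberg's kind, in the IAO basis, at B3LYP-D3(BJ)/def2-SVP. Begin with C3-C2, the bond at the carbon that carries the varied group, then take N1-C5. How long is each bond in each member, and how much of its change in bond order has it made? The two members are about the same in the C3-C2 distance, the N1-C5 distance, the share of its change in bond order that C3-C2 has made and the share of its change in bond order that N1-C5 has made, all at the transition state. Where on the path do these saddle points stand? The transition state is early in both members.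

Where does the step end? The cyclopropyl member closes to `C[C@@]1(C2CC2)CN2CCC(=O)N2C1`, and the ethyl member closes to `CC[C@@]1(C)CN2CCC(=O)N2C1`. The reaction energy in electronic energy between the separate, relaxed molecules of the two sides at ωB97M-V/def2-TZVP//B3LYP-D3(BJ)/def2-SVP in the gas phase for the ethyl member, -43.6 kcal/mol, and that for the cyclopropyl member, -43.3 kcal/mol, are about the same.

Finally, set this beside the barriers you have already met: the barrier in electronic energy above the separated molecules at B3LYP-D3(BJ)/def2-SVP in the gas phase for the ethyl member, 9.7 kcal/mol, is higher than that for the cyclopropyl member, 8.0 kcal/mol.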